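`c1ccc(-[c:7]2o[cH:6][cH:9][cH:8]2)cc1.N#C[C:3]#[C:1]C#N>>N#C[C:3]1=[C:1](C#N)[C@H:6]2O[C@:7]1(c1ccccc1)[CH:8]=[CH:9]2`

`CC[c:7]1o[cH:6][cH:9][cH:8]1.N#C[C:3]#[C:1]C#N>>CC[C@:7]12O[C@H:6]([CH:9]=[CH:8]1)[C:1](C#N)=[C:3]2C#N`

The two reactions drawn here belong to one class: read from left to right, each is a Diels-Alder reaction with an alkyne as the dienophile.

The same alkyne and the same five-membered furan ring stand in the phenyl member and in the ethyl member. The alkyne carries one cyano group on each of its carbons, C1 and C3. The furan ring consists of one oxygen and four carbons: C7 and C6 are bonded to the oxygen, and C8 and C9 lie between them, with C8 bonded to C7 and C9 bonded to C6. C6, C8 and C9 each carry a hydrogen. The furan ring serves as the diene and the alkyne as the dienophile. In both reactions two bonds form, C7-C3 and C6-C1, and no bond breaks. The triple bond C3-C1 becomes a double bond, C8-C9 rises to a double bond, and C7-C8 and C9-C6 each drop to a single bond. The one group that is changed sits on C7, an atom of the new bond C7-C3: a phenyl ring, bonded through one of its carbons, in the phenyl member, and an ethyl group, bonded through its methylene carbon, in the ethyl member. Both products are bicyclic: the oxygen bridges C7 and C6 across a six-membered carbon ring made of C7, C3, C1, C6, C9 and C8. That ring holds the double bonds C3-C1, with its two cyano groups, and C8-C9. In each product C7 carries the changed group, the oxygen, C3 and C8, and C6 carries a hydrogen, the oxygen, C1 and C9.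

The energies at both levels rest on the geometries optimised at B3LYP-D3(BJ)/def2-SVP; the two barriers have the same kind of zero: the separated molecules; all barriers here are electronic energies in the gas phase; at 1.0 kcal/mol or less a gap counts as too close to call. At M06-2X/def2-TZVP one finds a barrier of 15.9 kcal/mol for the phenyl member and of 13.4 kcal/mol for the ethyl member, a gap of 2.5 kcal/mol with the ethyl member as the lower. At ωB97M-V/def2-TZVP the calculation gives 14.3 kcal/mol for the phenyl member and 12.3 kcal/mol for the ethyl member: the ethyl member has the lower barrier, by 2.0 kcal/mol. The change from M06-2X/def2-TZVP to ωB97M-V/def2-TZVP moves the phenyl member's barrier by -1.6 kcal/mol and the ethyl member's by -1.1 kcal/mol; the ethyl member's barrier less the phenyl member's makes a gap of -2.5 kcal/mol before the change and of -2.0 kcal/mol after, a move of 0.5 kcal/mol. Among 67 counted pairs that 89 reactions of the class form, a single barrier moves by a median of 0.3 kcal/mol, the gap of a pair by a median of 0.2 kcal/mol, signs left aside; eight of ten gaps stay within 0.3 kcal/mol; counted over the 41 pairs whose gap is called at M06-2X/def2-TZVP: the same order at ωB97M-V/def2-TZVP in 39, the other order in none, too close to call in 2; the count takes in this pair too. As for a further pair of this class, the estimate of the gap at ωB97M-V/def2-TZVP is the gap at M06-2X/def2-TZVP, to within 0.3 kcal/mol in eight cases of ten; a barrier by itself moves by 0.3 kcal/mol in the median, more than a gap (0.2 kcal/mol) but less than twice as far; these numbers leave aside how near either level comes to the truth. For this pair the gap's move is 0.5 kcal/mol: beyond the 0.3 kcal/mol that covers eight cases of ten; and the order stands: the lower barrier is the ethyl member's at M06-2X/def2-TZVP and at ωB97M-V/def2-TZVP.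

How often such an estimate holds was counted on some computed cases of the class; for further cases it may hold less often.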